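In `C[C:5](F)=[C:6]=O.C1[CH:7]=[CH:4]1>>C[C@@:5]1(F)[C:6](=O)[C@H:7]2C[C@@H:4]12`, the groups at the reacting atoms can be read straight off the left side: C5 carries a methyl group and a fluorine, C6 carries an oxygen, and C7 and C4 each carry one hydrogen.

As drawn, from left to right, this step is a [2+2] cycloaddition of a ketene with an alkene to a cyclobutanone.

The ketene is a short chain of double bonds: C5 is doubly bonded to C6, and C6 is doubly bonded to the oxygen. C5 has no hydrogen; its two remaining bonds go to the methyl group and the fluorine. C6 has no hydrogen either, and it has no substituent apart from that oxygen. The alkene is cyclopropene, a three-membered ring. C7 and C4 are the two carbons of its double bond, and a methylene carbon is bonded to each of them. No other group sits on this ring.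

Two bonds form between the molecules. C5-C4 is a new bond, and it joins the carbon with the methyl group and the fluorine to one alkene carbon. C6-C7 is a new bond, and it joins the carbon with the oxygen to the other alkene carbon. No bond breaks. C5-C6 drops to a single bond, and C7-C4 drops to a single bond. The double bond from C6 to its oxygen stands on both sides of the drawing.

The product has a new four-membered ring made of C5, C6, C7 and C4, with a ketone at C6. The three-membered ring of the alkene remains, and the two rings share the C7-C4 bond. C5 now bears the methyl group, the fluorine, C6 and C4. The product is drawn with defined stereocentres at C5, C7 and C4.

Counted from the separated molecules; in this class two molecules meet at the saddle point; all at B3LYP-D3(BJ)/def2-SVP, geometries and harmonic frequencies too, as ideal gases at 298.15 K and 1 atm each. From electronic to Gibbs free energy a barrier adds three changes: zero-point energy, thermal enthalpy, and entropy times minus the temperature. The barrier goes from 2.1 kcal/mol in electronic energy to 14.9 kcal/mol in free energy: by +12.8 kcal/mol. By itself the entropy term is +12.6 kcal/mol: two molecules that moved freely are one unit at the saddle point, and that motion is now vibration. 86 reactions counted for the class: a median correction of +14.1 kcal/mol, four in five between +12.9 kcal/mol and +14.9 kcal/mol; here it lies under that range. What to try on a further reaction of the class: add 14.1 kcal/mol, allow a margin of 1.2 kcal/mol; at least four cases in five stayed inside that. For this reaction the sum is 16.2 kcal/mol, the computed barrier 14.9 kcal/mol: a gap of 1.3 kcal/mol, outside the margin.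

How often such an estimate holds was counted on some computed cases of the class; for further cases it may hold less often.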